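Let me read the drawings. I take the oxazol-2-yl member as `Fc1ccc([C:2]#[N+:8][CH2-:5])cc1.c1coc([C:7]#[N:6])n1>>Fc1ccc([C:2]2=[N:8][CH2:5][N:6]=[C:7]2c2ncco2)cc1`. I take the methoxymethyl member as `Fc1ccc([C:2]#[N+:8][CH2-:5])cc1.COC[C:7]#[N:6]>>COC[C:7]1=[N:6][CH2:5][N:8]=[C:2]1c1ccc(F)cc1`. Both start from `[CH2-:5][N+:8]#[C:2]c1ccc(F)cc1`. In it, a fluorophenyl ring sits on C2, and the chain runs on through N8 to a methylene end at C5. N8 carries a formal positive charge and C5 a formal negative one. The nitrile partner is what changes. C7 carries the oxazol-2-yl group in `N#Cc1ncco1` and the methoxymethyl group in `COCC#N`. Nothing else differs.

Now the bonds. Two bonds form: C2-C7 and C5-N6. The group stands directly on C7, an atom that gains a bond. N6, at the other end of the nitrile, gains a bond too. The product `Fc1ccc(C2=NCN=C2c2ncco2)cc1` holds a five-membered ring.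

I have two questions. What does swapping the group on C7 do to the barrier? And what does it do to each new bond at the transition state?

I take the barrier now. What follows is electronic energy at ωB97M-V/def2-TZVP on geometries from B3LYP-D3(BJ)/def2-SVP in the gas phase wherever nothing else is named, with each barrier counted from the separated molecules. Going from the oxazol-2-yl member to the methoxymethyl member raises the barrier in electronic energy above the separated molecules at ωB97M-V/def2-TZVP//B3LYP-D3(BJ)/def2-SVP in the gas phase by 1.7 kcal/mol, from 3.6 kcal/mol to 5.3 kcal/mol.

Next I look at each transition state. The bond orders are of Wiberg's kind, in the IAO basis, at B3LYP-D3(BJ)/def2-SVP. The transition state is early in both members.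

I start with the bond that touches the substituted carbon. How long is C2-C7 in each member? C2-C7 at the transition state of the methoxymethyl member, 2.28 Å, is longer than that bond at the transition state of the oxazol-2-yl member, 2.24 Å.

I move to the other new bond. How long is C5-N6 in each member? C5-N6 at the transition state of the oxazol-2-yl member, 2.41 Å, is longer than that bond at the transition state of the methoxymethyl member, 2.32 Å.

I stay with the methoxymethyl member for a moment. How do its two new bonds stand against each other? At the transition state of the methoxymethyl member, C2-C7 and C5-N6 are about equally far along.

I widen the view to the pair. How far has each member come overall, and how evenly? The two members are about the same in the mean share of their change in bond order that the two forming bonds have made and the synchronicity, all at the transition state.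

Where does each member end up? The reaction energy in electronic energy between the separate, relaxed molecules of the two sides at ωB97M-V/def2-TZVP//B3LYP-D3(BJ)/def2-SVP in the gas phase for the oxazol-2-yl member, -67.7 kcal/mol, is lower than that for the methoxymethyl member, -66.0 kcal/mol.

I take a second look at the barriers, on the geometry's own footing. The barrier in electronic energy above the separated molecules at B3LYP-D3(BJ)/def2-SVP in the gas phase for the oxazol-2-yl member, 1.4 kcal/mol, and that for the methoxymethyl member, 2.3 kcal/mol, are about the same.

I return to the main barriers and the distances. Does the C5-N6 distance at the transition state go along with the barrier in this pair?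

In this pair the lower barrier in electronic energy above the separated molecules at ωB97M-V/def2-TZVP//B3LYP-D3(BJ)/def2-SVP in the gas phase goes with the longer C5-N6 distance at the transition state.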